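The bonds to make and to loosen carry the atom labels of this drawn reaction: `C[C:4]#[N+:3][O-:5].c1coc([CH:7]=[O:6])n1>>C[C:4]1=[N:3][O:5][C@@H:7](c2ncco2)[O:6]1`. As drawn, from left to right, this step is a 1,3-dipolar cycloaddition of a nitrile oxide to a carbonyl group.

Two bonds form: C4-O6 and O5-C7. On the left stand two separate molecules. One is acetonitrile oxide, `C[C:4]#[N+:3][O-:5]`: a methyl group on C4, C4 joined to N3 by a triple bond, and N3 joined to O5 by a single bond. N3 carries a formal positive charge and O5 a formal negative charge. C4 and O5 are the two ends of this three-atom unit, and these two ends take up the new bonds.

The other molecule, `[O:6]=[CH:7]c1ncco1`, is an aldehyde. Its C7 carries one hydrogen, a double bond to O6, and an oxazole ring. That ring has five atoms: one oxygen, one nitrogen and three carbons. C7 stands on the ring carbon between the ring oxygen and the ring nitrogen. None of the ring atoms bears a label, and the ring is drawn unchanged on both sides of the arrow.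

C4 pairs with O6, the carbonyl oxygen, and O5 pairs with C7, the carbonyl carbon. Two bonds already present change with them: C4-N3, triple in the nitrile oxide, is drawn double in the product, and O6-C7 drops to a single bond.

The product, `C[C:4]1=[N:3][O:5][C@@H:7](c2ncco2)[O:6]1`, is one molecule with a new five-membered ring, running C4, N3, O5, C7, O6, and it carries no formal charges. C4 keeps its methyl group and now bears O6 and a double bond to N3. C7 keeps its hydrogen and its oxazole ring, now bears both O5 and O6, and is drawn as a stereocentre.

B3LYP-D3(BJ)/def2-SVP, gas phase, for energies, geometries and harmonic frequencies alike; in this class two molecules meet at the saddle point, and both barriers count from the separated molecules. Vibrations keep half a quantum each even at absolute zero: the zero-point energy; its change on the way to the saddle point goes into the barrier. A correction of +0.9 kcal/mol leads from 8.1 kcal/mol in electronic energy to 9.0 kcal/mol with zero-point energy. 47 reactions of the class are counted: their median correction is +1.0 kcal/mol, and four of five run from +0.7 kcal/mol to +1.7 kcal/mol. What to try on a further reaction of the class: add 1.0 kcal/mol, allow a margin of 0.7 kcal/mol; at least four cases in five stayed inside that. Here: 8.1 kcal/mol plus 1.0 kcal/mol makes 9.1 kcal/mol, against 9.0 kcal/mol computed: 0.1 kcal/mol apart, inside the margin.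

How often such an estimate holds was counted on some computed cases of the class; for further cases it may hold less often.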